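How far along its path does the saddle point of this step lie, and does it go with the other steps of its class?

Let us begin with the step as drawn, and with what sits on and beside the reacting atoms: `CC(C)O[C@H:5]1[CH:1]=[CH:7][CH:3]=[CH:9]1>>CC(C)O[C:5]1=[CH:1][CH:7]=[CH:3][CH2:9]1`.

Take the left side, `CC(C)O[CH:5]1[CH:1]=[CH:7][CH:3]=[CH:9]1`. It is a five-membered carbon ring. C5 is its one saturated ring atom, and it carries two things: the hydrogen H5 and an isopropoxy group, bound through its oxygen. C9, the atom that receives H5, is a direct ring neighbour of C5. It bears one hydrogen of its own and is double-bonded to C3. The other ring neighbour of C5 is C1, which is double-bonded to C7. C1, C7, C3 and C9 each carry one hydrogen and no other group.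

Now the right side, `CC(C)O[C:5]1=[CH:1][CH:7]=[CH:3][CH2:9]1`. The ring still has five members and the isopropoxy group still stands on C5, but C5 now has a double bond to C1 and bears no hydrogen. C9 is the saturated ring atom here, and it holds two hydrogens: the former H5 and the one it had on the left side. The oxygen therefore sits directly on a ring carbon of a double bond, and that carbon is the neighbour of the ring methylene group.

As drawn, from left to right, this step is a [1,5]-sigmatropic hydrogen shift.

Follow the bonds atom by atom. H5-C5 breaks and H5-C9 forms, so one hydrogen passes between the neighbouring ring carbons C5 and C9. In the same step the double bonds move round the ring. C5-C1 rises to a double bond, and C7-C3 rises to a double bond. C1-C7 drops to a single bond, and C3-C9 drops to a single bond. The link between C5 and C9 is drawn single on both sides, and the isopropoxy group is carried along on C5 untouched. Both sides hold the same atoms, so the two molecules are isomers: nothing enters and nothing leaves.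

The question, then, is how far H5-C9 and H5-C5 have come at the saddle point, and where that stands among the steps of the class.

Counted from the minimum at the reactant end of the path, the energies are electronic, at B3LYP-D3(BJ)/def2-SVP in the gas phase; how far a bond has come is measured by the share made of its change in Wiberg bond order from end to end of the path. The step has a barrier of 20.8 kcal/mol and a reaction energy of -12.6 kcal/mol. The saddle point has H5-C9 at 1.37 Å (bond order 0.39) and H5-C5 at 1.30 Å (bond order 0.47). At the saddle point the two forming and breaking bonds have come 45% of their way on the mean; its class, 508 steps computed alike, has a median of 49%, with eight of ten from 47% to 51%: this step lies under the lower end of that span. These steps split at their median reaction energy, -3.4 kcal/mol: the half with the lower reaction energies has its saddle points at a median of 49%, the other half at 50%: within a point of each other: in this class the two halves do not part; this step is of the half with the lower reaction energies. Three classes, computed alike and ordered by their median reaction energies, each with that median and, behind it, the median of how far the bonds have come at its saddle points: a 1,3-dipolar cycloaddition of a diazo compound to an alkyne, 233 steps: -44.0 kcal/mol, 27%; a 1,3-dipolar cycloaddition of a diazo compound to an alkene, 657 steps: -23.3 kcal/mol, 34%; this step's class, 508 steps: -3.4 kcal/mol, 49%. Within 2 points of the median of this step's class: there lie eight of ten or more of its steps, and so much a next step of the class has to allow for. At the more reliable ωB97M-V/def2-TZVP the median reaction energy for the 1,3-dipolar cycloaddition of a diazo compound to an alkene would be about -31 kcal/mol in place of -23.3 kcal/mol.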